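Question: what is the barrier for the loss of dinitrogen from `COc1ccc([C:4]2=[CH:7][CH2:6][N:2]=[N:8][CH2:3]2)cc1`, and which number does "the barrier" stand for?

Two bonds have to break, C6-N2 and C3-N8, and no new bond forms between atoms that were apart. C6-C7 rises to a double bond and C4-C3 rises to a double bond, while C7-C4 drops to a single bond. N8-N2 ends as the triple bond of `[N:2]#[N:8]`. The reactant has a six-membered ring. Once C6-N2 and C3-N8 are gone, that ring is open: the diene `[CH2:6]=[CH:7][C:4](=[CH2:3])c1ccc(OC)cc1` remains, with the methoxyphenyl group still on C4.

How high is the saddle point between these structures? Does its height stay one number when it is taken as electronic energy, as enthalpy or as free energy? What do the treatment of low modes and the standard state do to it?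

To fix the reference, barriers are counted from the reactant at its lowest located minimum; unless something else is named they are given in electronic energy, in the gas phase, at ωB97M-V/def2-TZVP//B3LYP-D3(BJ)/def2-SVP. For the reaction of `COc1ccc(C2=CCN=NC2)cc1`, the calculation yields a barrier in electronic energy above the reactant at its lowest located minimum at ωB97M-V/def2-TZVP//B3LYP-D3(BJ)/def2-SVP in the gas phase that comes to 13.3 kcal/mol. Vibration at its zero point enters next, and the computed value becomes a barrier in electronic energy with zero-point energy above the reactant at its lowest located minimum at ωB97M-V/def2-TZVP//B3LYP-D3(BJ)/def2-SVP in the gas phase that comes to 11.5 kcal/mol.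

The enthalpy of activation is the difference in enthalpy between the saddle point and the reactant, the heat taken up at constant pressure in reaching the saddle point. For this quantity the computed result is a barrier in enthalpy above the reactant at its lowest located minimum at ωB97M-V/def2-TZVP//B3LYP-D3(BJ)/def2-SVP in the gas phase that comes to 11.6 kcal/mol.

Free energy is the next kind, and the calculation arrives at a barrier in free energy (harmonic, 1 atm) above the reactant at its lowest located minimum at ωB97M-V/def2-TZVP//B3LYP-D3(BJ)/def2-SVP in the gas phase that comes to 11.4 kcal/mol. The handling of low modes is a further choice, and the alternative treatment gives a barrier in free energy (low modes after Grimme, 1 atm) above the reactant at its lowest located minimum at ωB97M-V/def2-TZVP//B3LYP-D3(BJ)/def2-SVP in the gas phase that comes to 11.4 kcal/mol. The standard state is the remaining choice, and with harmonic modes the calculation reports a barrier in free energy (harmonic, 1 M) above the reactant at its lowest located minimum at ωB97M-V/def2-TZVP//B3LYP-D3(BJ)/def2-SVP in the gas phase that comes to 11.4 kcal/mol. With the alternative treatment of the low modes, the saddle point stands at a barrier in free energy (low modes after Grimme, 1 M) above the reactant at its lowest located minimum at ωB97M-V/def2-TZVP//B3LYP-D3(BJ)/def2-SVP in the gas phase that comes to 11.4 kcal/mol.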